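Which bonds have to be made and broken in `C1CO[B:1]([CH2:2][CH:5]=[CH2:6])O1.FC(F)(F)[CH:8]=[O:7]>>FC(F)(F)[C@H:8]([CH2:6][CH:5]=[CH2:2])[O:7][B:1]1OCCO1`? As drawn, from left to right, this step is an allylboration of an aldehyde. Two bonds form, C6-C8 and B1-O7, and one breaks, C2-B1.

What are you starting from? In the boron compound, B1 sits in a five-membered ring, bonded to two ring oxygens, and those oxygens are linked by a two-carbon bridge. The third bond of B1 runs to C2, a methylene carbon. C2 is joined to C5, which bears one hydrogen, and C5 is doubly bonded to C6, a terminal methylene carbon. The other molecule is the aldehyde `[O:7]=[CH:8]C(F)(F)F`: C8 is doubly bonded to O7 and bears one hydrogen and the trifluoromethyl group.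

Where does the new carbon-carbon bond land? On C6, the terminal carbon of the chain, and not on C2, the carbon that holds boron. The aldehyde oxygen O7 is the atom that takes up boron. Three further bonds change as well: C5-C2 rises to a double bond, C6-C5 drops to a single bond, and O7-C8 drops to a single bond.

How do the reacting atoms stand at the saddle point? B1, C2, C5, C6, C8 and O7 form a ring of six atoms there, a chair.

And what is new in the product? C8 is a stereocentre, drawn with one configuration, and bears hydrogen, the trifluoromethyl group, O7 and C6. B1 keeps its five-membered ring and now holds three oxygens and no carbon, and C2 has become the terminal methylene carbon of the chain.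

Electronic energies in the gas phase, barriers from the complex of the two partners; both levels on geometries from B3LYP-D3(BJ)/def2-SVP. At B3LYP-D3(BJ)/def2-SVP the saddle point lies 2.6 kcal/mol below the separated molecules and above the complex to which they first bind, 10.6 kcal/mol below them: the barriers here count from that complex. One caution: in a basis of this size each partner borrows the other's basis functions once the two are close, which lowers the complex and the transition state by a few kcal/mol against the separated molecules (basis-set superposition). The barrier of this step: 8.0 kcal/mol at B3LYP-D3(BJ)/def2-SVP; 10.4 kcal/mol at ωB97M-V/def2-TZVP; the move, +2.4 kcal/mol. That move has a median of +3.5 kcal/mol in its class (112 steps computed alike) and runs from +2.6 kcal/mol to +4.8 kcal/mol in eight of ten: this step lies under the lower end of that span. A next step of this class computed alike: its barrier at B3LYP-D3(BJ)/def2-SVP plus the class's median, give or take 1.3 kcal/mol, is what to expect at ωB97M-V/def2-TZVP: it held in eight of ten or more of these steps. For this step too the sum came within the allowance: 11.5 kcal/mol, 1.1 kcal/mol from its barrier at ωB97M-V/def2-TZVP; the allowance is the longer of the span's two sides, so a step beyond the span's nearer end can still lie within the allowance; without the median added the miss is 2.4 kcal/mol; this step is one of the 112 steps counted.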